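`CC[S@@+:6]([CH2:3][CH3:4])[CH-:8]c1ccc([N+](=O)[O-])cc1`

S6 bears a formal positive charge and three carbon neighbours: the methylene carbon of an unlabelled ethyl group, C3, and C8. C3 is bonded to C4, a methyl carbon whose three hydrogens include H4, and these two carbons make up a second ethyl group on S6. C8 bears a formal negative charge, one hydrogen and a benzene ring, with a nitro group para to the ring carbon bonded to C8. The step as drawn is `CC[S@@+:6]([CH2:3][CH3:4])[CH-:8]c1ccc([N+](=O)[O-])cc1>>[CH2:4]=[CH2:3].CC[S:6][CH2:8]c1ccc([N+](=O)[O-])cc1`. The step drawn here, read from left to right, is an alpha',beta elimination of a free sulfonium ylide over five centres, the ylide carbon taking the beta hydrogen, giving an alkene and a sulfide.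

The left side holds one molecule, the ylide `CC[S+:6]([CH-:8]c1ccc([N+](=O)[O-])cc1)[CH2:3][CH3:4]`. Its named atoms form a chain: C8, S6, C3, C4, with H4 at the end of the chain on C4. The right side holds two molecules. One is ethene, `[CH2:4]=[CH2:3]`, made of C3, C4 and their hydrogens, each of the two carbons carrying two hydrogens. The other is the sulfide `CC[S:6][CH2:8]c1ccc([N+](=O)[O-])cc1`, where S6 is neutral and bonded to an ethyl group and to C8. In this sulfide, C8 is a neutral methylene carbon between S6 and the nitro-bearing ring, and H4 is one of its two hydrogens. The one new bond in the drawing is H4-C8. Two bonds are gone: H4-C4 and C3-S6. H4 passes from C4 to C8. C4-C3 rises to a double bond.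

Each reaction energy is taken between the separate, relaxed molecules of the two sides; the two levels differ in how the energy is computed, not in the structures: the geometries are those of B3LYP-D3(BJ)/def2-SVP; all energies are electronic energies in the gas phase. From B3LYP-D3(BJ)/def2-SVP to ωB97M-V/def2-TZVP this step's reaction energy goes from -14.0 kcal/mol to -15.1 kcal/mol, a shift of -1.1 kcal/mol. In this class, with 50 steps counted, the median shift is +3.0 kcal/mol, with eight of ten between +0.4 kcal/mol and +4.4 kcal/mol; this step is among those counted and lies under that span. As to a further step of the class, the class's rule gives that step's reaction energy at ωB97M-V/def2-TZVP as the one at B3LYP-D3(BJ)/def2-SVP plus 3.0 kcal/mol, allowing 2.6 kcal/mol, as far as that span reaches from the median; what the margin covers is the shift's spread among the counted steps, not the error of either level. Worked on this step, -14.0 kcal/mol plus 3.0 kcal/mol makes -11.0 kcal/mol; the calculation at ωB97M-V/def2-TZVP has -15.1 kcal/mol, a gap of 4.1 kcal/mol, outside the margin.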